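Five alkynes add to one and the same ketene, and each addition climbs its own barrier: which quantity at the transition state changes from member to member along with that barrier?

What do the five reactions have in common? Each runs like the trifluoromethyl member: `O=[C:4]=[C:9](Cl)Cl.CC(C)(C(F)(F)F)[C:5]#[CH:8]>>CC(C)(C(F)(F)F)[C:5]1=[CH:8][C:4](=O)[C:9]1(Cl)Cl`. The ketene `O=[C:4]=[C:9](Cl)Cl` brings C4, its carbonyl carbon, and C9, the carbon with the two chlorines. The alkyne `[CH:8]#[C:5]C(C)(C)C(F)(F)F` brings C8, the terminal carbon with its hydrogen, and C5, the inner carbon of the triple bond. Two bonds form: C4-C8 and C9-C5. C9-C4 is drawn double in the ketene and single in the product, and C8-C5 is drawn triple in the alkyne and double in the product. The product `CC(C)(C1=CC(=O)C1(Cl)Cl)C(F)(F)F` carries a ring of four carbons, with its carbonyl group and the two chlorines on neighbouring ring atoms.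

Where do the members differ? The ketene is the same in all five, and so is the terminal triple bond of the alkyne. The variation sits on the carbon bound to C5, a carbon that also bears two methyl groups. The varied group is bound to none of the four atoms of the new bonds. Beside the trifluoromethyl alkyne stand the nitro alkyne `C#CC(C)(C)[N+](=O)[O-]`, the trifluoroacetyl alkyne `C#CC(C)(C)C(=O)C(F)(F)F`, the trimethylsilyl alkyne `C#CC(C)(C)[Si](C)(C)C` and the 3-furyl alkyne `C#CC(C)(C)c1ccoc1`. Sorted by the atom that binds the group to that carbon, they fall into three sets. In the trifluoromethyl, trifluoroacetyl and 3-furyl members it is a carbon: one with three fluorines, one of a carbonyl group, one of a five-membered ring that holds an oxygen. In the nitro member it is a nitrogen with a formal positive charge, and in the trimethylsilyl member a silicon with three methyl groups. Fluorine appears in two members, the trifluoromethyl and the trifluoroacetyl.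

How high is each barrier? Energies are given in electronic energy at ωB97M-V/def2-TZVP//B3LYP-D3(BJ)/def2-SVP in the gas phase and a barrier is counted from the separated molecules, unless something else is named. In rising order of the barrier in electronic energy above the separated molecules at ωB97M-V/def2-TZVP//B3LYP-D3(BJ)/def2-SVP in the gas phase: the trimethylsilyl member, 8.9 kcal/mol; the 3-furyl member, 13.8 kcal/mol; the trifluoroacetyl member, 15.0 kcal/mol; the trifluoromethyl member, 16.7 kcal/mol, and the nitro member, 17.4 kcal/mol, about the same. The spread across the five comes to a range of 8.5 kcal/mol between the lowest and the highest value of the barrier in electronic energy above the separated molecules at ωB97M-V/def2-TZVP//B3LYP-D3(BJ)/def2-SVP in the gas phase in the series. Beside it stands a range of 6.8 kcal/mol between the lowest and the highest value of the barrier in electronic energy above the separated molecules at B3LYP-D3(BJ)/def2-SVP in the gas phase in the series.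

Where on the path do the five saddle points lie? The transition state is early in all five members.

What do the two new bonds look like there? The optimised structures have lengths of 2.87 Å for C9-C5 and 1.78 Å for C4-C8 at the transition state of the trifluoromethyl member, next to lengths of 2.91 Å for C9-C5 and 1.77 Å for C4-C8 at the transition state of the nitro member. For the trifluoroacetyl member the calculation has lengths of 2.84 Å for C9-C5 and 1.81 Å for C4-C8 at the transition state of the trifluoroacetyl member. C4-C8 at the transition state of the trimethylsilyl member, 1.90 Å, is shorter than C9-C5, 2.96 Å, and C4-C8 at the transition state of the 3-furyl member, 1.78 Å, is shorter than C9-C5, 2.93 Å.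

Does the distance C4-C8 at the transition state go with the barrier?

Among the five members, in every pair that differs in both, the lower barrier in electronic energy above the separated molecules at ωB97M-V/def2-TZVP//B3LYP-D3(BJ)/def2-SVP in the gas phase goes with the longer C4-C8 distance at the transition state; in four further pairs the barrier differs though that distance does not.

Now the distance C9-C5 at the transition state.

Among the five members, in five of the six pairs that differ in both, the lower barrier in electronic energy above the separated molecules at ωB97M-V/def2-TZVP//B3LYP-D3(BJ)/def2-SVP in the gas phase goes with the longer C9-C5 distance at the transition state, in the other one with the shorter; in three further pairs the barrier differs though that distance does not.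

Bond orders are Wiberg bond orders in the IAO basis, at B3LYP-D3(BJ)/def2-SVP. How far has C4-C8 come at the transition state in each member? In rising order of the share of its change in bond order that C4-C8 has made at the transition state: the trimethylsilyl member, 38%; the trifluoroacetyl member, 46%, and the trifluoromethyl member, 48%, and the 3-furyl member, 49%, and the nitro member, 50%, about the same.

And how far has C9-C5 come? C9-C5 has made 5% of its change in bond order at the transition state of the trimethylsilyl member, and C9-C5 has made 8% of its change in bond order at the transition state of the 3-furyl member. C9-C5 has made 9% of its change in bond order at the transition state of the trifluoroacetyl member. C9-C5 has made 10% of its change in bond order at the transition state of the trifluoromethyl member, and C9-C5 has made 10% of its change in bond order at the transition state of the nitro member.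

In the trifluoroacetyl and trimethylsilyl members, which new bond has come further? C4-C8 is further along than C9-C5 at the transition state of the trifluoroacetyl member, and at the transition state of the trimethylsilyl member, C9-C5 is less advanced than C4-C8.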